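On seeing `C[NH:6]N.C[CH2:4][N:3]=O>>C[CH3:4].C[N:6](N)[N:3]=O`, the forecaster pictured one four-center exchange in a single event. Partner A is `C[NH:6]N`, which bears H6 and N6, and partner B is `C[CH2:4][N:3]=O`, which bears N3 and C4. The drawn structures fix the bookkeeping: C4-H6 and N3-N6 form, and N6-H6 and C4-N3 break. N6 carries a methyl group and an amino group, and C4 is the methylene carbon of an ethyl group bound to the nitroso nitrogen N3. At the transition state the reacting atoms make up a ring of four atoms.

The forecaster judged the transfer of hydrogen between a nitrogen and a carbon to be the costly part. It reasoned that the carbon end would offer no lone-pair assistance, and it expected the ring angles at the moving hydrogen to be far from linear. The forecaster thought the nitroso nitrogen would be a good acceptor for N6. It expected the amino group to make N6 more nucleophilic, and it expected N3-N6 to begin forming readily. The forecaster judged C4-N3 to be intrinsically weak. It argued that these effects would modulate the cost and would not rescue the step. It reasoned that the hydrogen would still have to arrive at a carbon neither acidic nor electrophilic (a mistake as to acidity, since the C-H bonds next to a nitroso group are acidic), and it concluded that the barrier should lie in the range of thermal four-center metatheses. The forecaster reasoned that trading a carbon-nitrogen and a nitrogen-hydrogen bond for a carbon-hydrogen and a nitrogen-nitrogen bond would be roughly balanced, and it concluded that the transition state should be central. For such a geometry it expected C4-H6 to be stretched beyond its final length, and it expected C4-N3 to be strongly elongated.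

The energies come next. The level is ωB97M-V/def2-TZVP//B3LYP-D3(BJ)/def2-SVP in the gas phase and the energies are given in electronic energy, unless something else is named; a barrier is counted from the separated molecules. For the overall step the calculation yields a reaction energy of -14.9 kcal/mol in electronic energy between the separate, relaxed molecules of the two sides at ωB97M-V/def2-TZVP//B3LYP-D3(BJ)/def2-SVP in the gas phase. At this level the step is more downhill than the roughly balanced trade of bonds that the forecaster expected. Reaching the transition state takes a 56.8 kcal/mol barrier in electronic energy above the separated molecules at ωB97M-V/def2-TZVP//B3LYP-D3(BJ)/def2-SVP in the gas phase. The blind forecast of 55.0 kcal/mol for the barrier in electronic energy above the separated molecules at ωB97M-V/def2-TZVP//B3LYP-D3(BJ)/def2-SVP in the gas phase lies 1.8 kcal/mol under the calculated value and counts as a hit.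

How is electron density shared between the two molecules on the way up? In the isolated partners, the gap from the HOMO of partner A to the LUMO of partner B at B3LYP-D3(BJ)/def2-SVP, 3.1 eV, is smaller than the gap from the HOMO of partner B to the LUMO of partner A at B3LYP-D3(BJ)/def2-SVP, 7.5 eV. Charges are IAO charges and bond orders are Wiberg bond orders in the IAO basis, at B3LYP-D3(BJ)/def2-SVP. Partner A has given up 0.29 e of charge at the transition state, and partner B has taken up 0.29 e of charge at the transition state. The nitrogen that gives up its hydrogen carries -0.28 e on N6 at the reactant end of the path and then -0.14 e on N6 at the transition state. The carbon that receives the hydrogen carries -0.15 e on C4 at the reactant end of the path and then -0.42 e on C4 at the transition state.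

How far have the four bonds come? Of the two forming bonds, the bond order of N3-N6 at the transition state, 0.52, is larger than that of C4-H6, 0.36. Of the two breaking bonds, the bond order of N6-H6 at the transition state, 0.46, is larger than that of C4-N3, 0.34. Expressed as progress, C4-H6 stands at 37% of its change in bond order at the transition state, and N3-N6 stands at 34% of its change in bond order. For the breaking pair, N6-H6 stands at 49% of its change in bond order, and C4-N3 stands at 65% of its change in bond order. At the transition state, C4-H6 is less advanced than C4-N3. On average the four forming and breaking bonds stand at 46% of their change in bond order at the transition state, with a synchronicity of 0.84 at the transition state. The blind forecast that the transition state would be central holds: the transition state is central. Along the path the bonds change in one stage, and along the path N6-H6 and C4-H6 change together.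

The geometry remains. The carbon-hydrogen bond being made has C4-H6 measuring 1.10 Å at the product end of the path and C4-H6 measuring 1.46 Å at the transition state. The forecast of 1.45 Å for C4-H6 is 0.01 Å shorter than the calculated value and counts as a hit. The two bonds at N6 show N6-H6 measuring 1.26 Å and N3-N6 measuring 1.97 Å. The carbon-nitrogen bond that breaks has C4-N3 measuring 1.49 Å at the reactant end of the path and C4-N3 measuring 2.29 Å at the transition state. The forecast of 2.05 Å for C4-N3 is 0.24 Å shorter than the calculated value.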